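`C[C:11]1=[C:3](Br)[C@@H:7]2[O:2][C:5](=O)[C@@:10]1(C(F)(F)F)[CH:9]=[CH:8]2`

A: Start with the drawing. In the reactant, C10 carries the trifluoromethyl group and is bonded to C11, which carries the methyl group. C11 is joined by a double bond to C3, which carries the bromine. C3 is bonded to C7, and C7 carries one hydrogen and the ring oxygen O2. C5, the carbonyl carbon, links O2 to C10. C8 and C9 are joined by a double bond.

B: And the reaction as drawn?

A: Written out, it is `C[C:11]1=[C:3](Br)[C@@H:7]2[O:2][C:5](=O)[C@@:10]1(C(F)(F)F)[CH:9]=[CH:8]2>>O=[C:5]=[O:2].C[c:11]1[c:10](C(F)(F)F)[cH:9][cH:8][cH:7][c:3]1Br`. The step drawn here, read from left to right, is a retro-Diels-Alder loss of carbon dioxide from the bicyclic adduct of a 2-pyrone and an alkyne. C10-C5 and C7-O2 break. O2 and C5 leave as carbon dioxide, and the remaining carbon ring is a benzene ring.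

B: What should one expect from these structures alone?

A: The forecaster reasoned that C7-O2 would be the more polar and weaker bond. It argued, probably mistakenly, that early cleavage of C10-C5 would put positive character on C10 and that the trifluoromethyl group there would disfavour it; such a cleavage would normally leave negative character on C10, which that group stabilises. The forecaster concluded that C7-O2 would stretch first and that C10-C5 would follow in the same motion.

B: Any intermediate on that reading?

A: The forecaster expected none, only one transition state and one stage.

B: Where should that transition state sit?

A: The forecaster reasoned that the large driving force would make it central.

B: And its height?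

A: The forecaster thought the new benzene ring would lower the cost. It reasoned that loosening two bonds at once would still demand energy and, on its earlier premise about C10, that the trifluoromethyl group would slow the carbon-carbon cleavage.

B: Now the calculation.

A: Barriers are counted from the minimum at the reactant end of the path; unless something else is named they are given in electronic energy, in the gas phase, at B3LYP-D3(BJ)/def2-SVP. Bond orders are Wiberg bond orders in the IAO basis and charges are IAO charges.

B: How many stages does the path have?

A: The blind forecast that the path would run in one stage holds: the path has a single stage.

B: Where do C10-C5 and C7-O2 stand on the way up?

A: In the calculation, 24% into the stretch of the path in which the bonds change, the electronic energy at B3LYP-D3(BJ)/def2-SVP in the gas phase stands at 13.7 kcal/mol above the minimum at the reactant end of the path; C10-C5 is 1.72 Å long (bond order 0.72), C7-O2 is 1.80 Å long (0.61).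

B: Where does the transition state lie?

A: The transition state comes at 36% of the stretch of the path in which the bonds change. The blind forecast that the transition state would be central holds: judged by how far the bond changes have come at the transition state, 41% on average (under 40% early, over 60% late), the transition state is central; the per cent of the stretch says where it lies on the way, which is another measure.

B: How high is the barrier?

A: The calculation gives a 20.7 kcal/mol barrier in electronic energy above the minimum at the reactant end of the path at ωB97M-V/def2-TZVP//B3LYP-D3(BJ)/def2-SVP in the gas phase. Beside it stands a 15.9 kcal/mol barrier in electronic energy above the minimum at the reactant end of the path at B3LYP-D3(BJ)/def2-SVP in the gas phase. The blind forecast of 28.0 kcal/mol for the barrier in electronic energy above the minimum at the reactant end of the path at B3LYP-D3(BJ)/def2-SVP in the gas phase lies 12.1 kcal/mol over the calculated value.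

B: And the sequence of the two breaking bonds?

A: The blind forecast that C7-O2 would change before C10-C5 along the path has the numbers leaning in its favour: they put C7-O2 ahead, though not by enough on every measure for a firm call.

B: What do C10-C5 and C7-O2 look like past the saddle point?

A: Next on the path, 48% into the stretch of the path in which the bonds change, the electronic energy at B3LYP-D3(BJ)/def2-SVP in the gas phase stands at 13.5 kcal/mol above the minimum at the reactant end of the path; C10-C5 is 1.91 Å long (bond order 0.45), C7-O2 is 2.01 Å long (0.28). At 48% of that stretch the path is not yet at its end: the energy there lies 66.5 kcal/mol above the minimum at the product end of the path. The step as drawn has a -53.0 kcal/mol reaction energy in electronic energy between the minima at the two ends of the path at B3LYP-D3(BJ)/def2-SVP in the gas phase.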